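Let us start at the board and look at what sits around the reacting atoms in `COC(=O)C[N+:3](=[CH2:2])[O-:1].C[C:6]#[C:8]C>>COC(=O)C[N:3]1[CH2:2][C:6](C)=[C:8](C)[O:1]1`. N3 carries O1, the methylene end C2, and a methylene group that leads on to the ester group. C6 and C8 each carry a methyl group and nothing else. C2-C6 forms, O1-C8 forms, and C2-N3 drops to a single bond. C6-C8 is drawn as a triple bond on the left and as a double bond on the right. On the right, N3, C2, C6, C8 and O1 stand in a ring of five atoms.

The step drawn here, read from left to right, is a 1,3-dipolar cycloaddition of a nitrone to an alkyne.

We have one set of structures: the saddle point and the minima on both sides were optimised at B3LYP-D3(BJ)/def2-SVP. Every other level here is a single point on those geometries. So what does the barrier come to at each level? What is the reaction energy at each? And by how much does each barrier differ from the one at the geometry's own level?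

The setting, unless another is named: electronic energy, B3LYP-D3(BJ)/def2-SVP, the gas phase, with a barrier measured from the separated molecules. On that footing, the calculation gives a 6.6 kcal/mol barrier in electronic energy above the separated molecules at B3LYP-D3(BJ)/def2-SVP in the gas phase. The next level keeps the dispersion term and takes another basis set, and there we read a 5.5 kcal/mol barrier in electronic energy above the separated molecules at B3LYP-D3(BJ)/6-31G(d)//B3LYP-D3(BJ)/def2-SVP in the gas phase. The dispersion term is absent from the last two levels. With the basis set of the geometry's own level, we arrive at a 16.5 kcal/mol barrier in electronic energy above the separated molecules at B3LYP/def2-SVP//B3LYP-D3(BJ)/def2-SVP in the gas phase. With the other basis set, we have a 15.4 kcal/mol barrier in electronic energy above the separated molecules at B3LYP/6-31G(d)//B3LYP-D3(BJ)/def2-SVP in the gas phase.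

Now we turn from the saddle point to the two ends of the step. In the same order of levels, we start with a reaction energy of -52.9 kcal/mol in electronic energy between the separate, relaxed molecules of the two sides at B3LYP-D3(BJ)/def2-SVP in the gas phase. Next stands a reaction energy of -55.7 kcal/mol in electronic energy between the separate, relaxed molecules of the two sides at B3LYP-D3(BJ)/6-31G(d)//B3LYP-D3(BJ)/def2-SVP in the gas phase. The third level brings a reaction energy of -43.5 kcal/mol in electronic energy between the separate, relaxed molecules of the two sides at B3LYP/def2-SVP//B3LYP-D3(BJ)/def2-SVP in the gas phase. The fourth brings a reaction energy of -46.2 kcal/mol in electronic energy between the separate, relaxed molecules of the two sides at B3LYP/6-31G(d)//B3LYP-D3(BJ)/def2-SVP in the gas phase.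

Back to the barriers, and to the shifts, starting with the dispersion term on its own. At B3LYP-D3(BJ)/def2-SVP, in electronic energy, the D3(BJ) dispersion term lowers the barrier, counted from the separated molecules, by 9.9 kcal/mol. The level that differs from the geometry's own in both respects remains. Set against B3LYP-D3(BJ)/def2-SVP, B3LYP/6-31G(d)//B3LYP-D3(BJ)/def2-SVP raises the barrier, counted from the separated molecules, by 8.8 kcal/mol; both barriers are in electronic energy in the gas phase.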